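`C[C@@H:7]1[CH:8]=[C:5](c2ccc(F)cc2)[CH2:1][C:6]1=[O:4]`

The bonds that have to break are C7-C6 and C1-C6 in `C[C@@H:7]1[CH:8]=[C:5](c2ccc(F)cc2)[CH2:1][C:6]1=[O:4]>>C/[CH:7]=[CH:8]/[C:5](c1ccc(F)cc1)=[CH2:1].[C-:6]#[O+:4]`, the two bonds that hold C6 in the ring. As drawn, from left to right, this step is a cheletropic loss of carbon monoxide from a cyclic ketone to a diene. The reactant `C[C@@H:7]1[CH:8]=[C:5](c2ccc(F)cc2)[CH2:1][C:6]1=[O:4]` is a five-membered cyclic ketone whose ring runs C6, C7, C8, C5, C1, with O4 as the carbonyl oxygen on C6. C7 is a stereocentre and carries a methyl group and one hydrogen, C8 carries one hydrogen, C5 carries a para-fluorophenyl group, and C1 is a methylene carbon. With C7-C6 and C1-C6 broken, C6 and O4 stand apart as carbon monoxide, `[C-:6]#[O+:4]`, and C6-O4, drawn double in the ketone, is drawn triple there. C8-C5 drops to a single bond. C7-C8 rises to a double bond, drawn trans, with the methyl group on C7 and C5 on opposite sides. C5-C1 rises to a double bond in the diene `[CH2:1]=[C:5](/[CH:8]=[CH:7]/C)c1ccc(F)cc1`, whose carbon chain runs C7, C8, C5, C1. Each barrier stands above the reactant at its lowest located minimum; the barriers told here are electronic energies, all at B3LYP-D3(BJ)/def2-SVP; no structure was relaxed in a solvent model: each such model acts on the gas-phase geometries as they are. For this step a barrier of 53.1 kcal/mol in the gas phase stands beside one of 55.2 kcal/mol in a conductor-like polarizable continuum model of acetonitrile, and the shift is +2.1 kcal/mol. Among the steps counted for the class, 453 in all, the same change of medium shifts the barrier by +1.9 kcal/mol in the median, and by +1.0 kcal/mol to +2.4 kcal/mol in eight of ten; this step, itself counted, lies within that span. Should a further step of the class come up, to get the barrier in the conductor-like model of acetonitrile, add 1.9 kcal/mol to the one in the gas phase; the margin that goes with the estimate is 0.9 kcal/mol (so far does the span reach from its median); the margin is on the shift alone, not on how true the continuum model is. On the present step 53.1 kcal/mol plus 1.9 kcal/mol comes out at 55.0 kcal/mol, while the conductor-like model of acetonitrile gives 55.2 kcal/mol; the gap, 0.2 kcal/mol, lies inside the margin; with nothing added the gap would be 2.1 kcal/mol.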